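Follow the reaction `CC(C)(C)[CH:1]=[N+:3]=[N-:5].C1COC([C:6]#[CH:7])O1>>CC(C)(C)[C@H:1]1[N:3]=[N:5][CH:7]=[C:6]1C1OCCO1` along its path, from the reactant end to the product end: where does the transition state lie, and how high is the barrier?

At the reactant end stand two molecules, `CC(C)(C)[CH:1]=[N+:3]=[N-:5]` and `C1COC([C:6]#[CH:7])O1`, and no bond joins them: C1 has no bond to C6, and N5 has none to C7. In the diazo compound, C1 carries a tert-butyl group and one hydrogen and is drawn with a double bond to N3. N3 bears the formal positive charge, and the terminal N5 bears the formal negative charge. In the alkyne, C6 carries a ring of five atoms with two oxygens, attached through the ring carbon that stands between the oxygens, and is drawn with a triple bond to C7, which carries the terminal hydrogen.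

As drawn, from left to right, this step is a 1,3-dipolar cycloaddition of a diazo compound to an alkyne.

The drawing fixes what must change. Two bonds form, C1-C6 and N5-C7, and they join the two molecules at both of their reacting ends. C1-N3 drops to a single bond. C6-C7 drops to a double bond. The atoms C1, N3, N5, C7 and C6 then make up a new ring of five atoms, the tert-butyl group stays on C1, and the ring with the two oxygens stays on C6.

For all that comes next, unless the sentence names something else, read every energy as electronic energy at B3LYP-D3(BJ)/def2-SVP in the gas phase and every barrier as measured from the complex of the two partners; bond orders are Wiberg bond orders in the IAO basis and charges are IAO charges. Three matters stay open: the place of the transition state on the path, the height of the barrier, and the progress of the forming bonds at the transition state. The path has a single stage.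

Take the two forming bonds, C1-C6 and N5-C7, on the climb. 26% into the stretch of the path in which the bonds change, the electronic energy at B3LYP-D3(BJ)/def2-SVP in the gas phase stands at 13.8 kcal/mol above the complex of the two partners; C1-C6 is 2.41 Å long (bond order 0.19), N5-C7 is 2.38 Å long (0.18).

Where does the transition state lie? The transition state lies at 35% of the stretch of the path in which the bonds change.

How high is the barrier? The calculation gives a barrier of 14.8 kcal/mol at B3LYP-D3(BJ)/def2-SVP in the gas phase, in electronic energy, above the complex of the two partners. Beside it stands a barrier of 16.8 kcal/mol at ωB97M-V/def2-TZVP//B3LYP-D3(BJ)/def2-SVP in the gas phase, in electronic energy, above the complex of the two partners.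

How far have C1-C6 and N5-C7 come at the transition state? At the transition state the two forming bonds stand, on average, at 26% of their change in bond order; under 40% counts as early and over 60% as late, so it is early; the per cent of the stretch measures something else, the place on the way.

Past the transition state, look again at C1-C6 and N5-C7. 97% into the stretch of the path in which the bonds change, the electronic energy at B3LYP-D3(BJ)/def2-SVP in the gas phase stands at 38.0 kcal/mol below the complex of the two partners; C1-C6 is 1.61 Å long (bond order 0.96), N5-C7 is 1.54 Å long (1.01). The point at 97% of that stretch is not the path's end: its energy stands 15.4 kcal/mol above the minimum at the product end of the path. The step has a -53.4 kcal/mol reaction energy at B3LYP-D3(BJ)/def2-SVP in the gas phase, in electronic energy, between the minima at the two ends of the path.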